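`O=[C:1]1[CH2:4][C@@:5](c2ccco2)(C(F)(F)F)[O:7]1>>O=[C:1]=[CH2:4].FC(F)(F)[C:5](c1ccco1)=[O:7]`

`CC(=O)OC[C@:5]1(C(F)(F)F)[CH2:4][C:1](=O)[O:7]1>>CC(=O)OC[C:5](C(F)(F)F)=[O:7].O=[C:1]=[CH2:4]`

Read from left to right, both reactions drawn here are of one class: each is a [2+2] cycloreversion of a beta-lactone to a ketene and a carbonyl compound.

The 2-furyl member and the acetoxymethyl member start from the same four-membered lactone ring, with a trifluoromethyl group on its quaternary carbon. Around the ring, the carbonyl carbon C1 is bonded to the methylene carbon C4, C4 to the quaternary carbon C5, C5 to the ring oxygen O7, and O7 back to C1. In each member two ring bonds break, C4-C5 and O7-C1, and no bond forms between atoms that were unbonded. The other two ring bonds remain: C4-C1 rises to a double bond, and C5-O7 rises to a double bond. C1 and C4 leave as ketene, in which C1 keeps its exocyclic oxygen. C5 and O7 become the carbonyl group of a trifluoromethyl ketone, which is the second product. The one group that is changed stands on C5, at one end of the breaking bond C4-C5, and it stays on C5 in the ketone. In the 2-furyl member it is a furan ring, joined to C5 through the ring carbon next to the furan oxygen. In the acetoxymethyl member it is a methylene carbon bonded to C5 that carries the oxygen of an acetate ester.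

Either member's barrier starts from the reactant at its lowest located minimum; at 1.0 kcal/mol or less a gap counts as too close to call; the level and the medium stay the same throughout: B3LYP-D3(BJ)/def2-SVP, in the gas phase; both kinds of energy rest on the geometries computed at B3LYP-D3(BJ)/def2-SVP, and the harmonic frequencies are computed there too; a free energy here means 298.15 K and an ideal gas at 1 atm for every molecule.

In electronic energy one finds a barrier of 50.1 kcal/mol for the 2-furyl member and of 54.5 kcal/mol for the acetoxymethyl member, a gap of 4.4 kcal/mol with the 2-furyl member as the lower.

For the 2-furyl member the barrier in free energy is 47.3 kcal/mol, for the acetoxymethyl member it is 51.0 kcal/mol: the 2-furyl member has the lower one, by 3.7 kcal/mol.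

Between electronic energy and free energy the two barriers move by -2.8 kcal/mol (the 2-furyl member) and -3.5 kcal/mol (the acetoxymethyl member); the gap, the acetoxymethyl member's barrier less the 2-furyl member's, goes from +4.4 kcal/mol to +3.7 kcal/mol: a move of 0.7 kcal/mol.

Across 170 counted pairs of 138 reactions in this class, the median size of a barrier's move is 3.4 kcal/mol, that of a gap's move 0.5 kcal/mol; 0.8 kcal/mol or less holds for eight of ten gaps; among the 129 pairs with a called gap in electronic energy the order is the same in free energy for 115, the other way round for none and too close to call for 14; this pair is one of those counted.

Turning to a further pair of the class, the gap in free energy is estimated as the gap in electronic energy, plus or minus 0.8 kcal/mol in eight cases of ten; against a gap's 0.5 kcal/mol, a barrier's own median move is 3.4 kcal/mol: twice as much or more; these numbers are on the change of the kind of energy alone, not on how true the harmonic treatment is.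

For this pair the gap's move is 0.7 kcal/mol: within the 0.8 kcal/mol of eight in ten; the 2-furyl member has the lower barrier in electronic energy and in free energy alike: the order holds.

How often such an estimate holds was counted on some computed cases of the class; for further cases it may hold less often.

Outside that comparison, on the same geometries, the more reliable ωB97M-V/def2-TZVP gives electronic barriers of 58.8 kcal/mol for the 2-furyl member and 54.3 kcal/mol for the acetoxymethyl member. By those values the acetoxymethyl member has the lower barrier, the reverse of the order found above. In free energy, by the same corrections as above, they become 56.0 kcal/mol for the 2-furyl member and 50.8 kcal/mol for the acetoxymethyl member, so there the acetoxymethyl member has the lower barrier, the reverse of the order found above.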